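The path starts from two partners, and the step is drawn here with its reacting atoms labelled: `C[C:9](C)=[S+:8][O-:4].C[C:6]#[C:1]c1ccc([N+](=O)[O-])cc1>>C[C:9]1(C)[S:8][O:4][C:6](C)=[C:1]1c1ccc([N+](=O)[O-])cc1`.

As drawn, from left to right, this step is a 1,3-dipolar cycloaddition of a sulfine (a thiocarbonyl oxide) to an alkyne.

The sulfine, `C[C:9](C)=[S+:8][O-:4]`, carries a positive formal charge on S8. S8 is double-bonded to C9 and single-bonded to O4, and O4 carries a negative formal charge. C9 bears two methyl groups. The alkyne, `C[C:6]#[C:1]c1ccc([N+](=O)[O-])cc1`, has a triple bond between C1 and C6. C6 bears a methyl group, and C1 bears a benzene ring with a nitro group in the para position.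

The right-hand side of the drawing, `C[C:9]1(C)[S:8][O:4][C:6](C)=[C:1]1c1ccc([N+](=O)[O-])cc1`, holds a five-membered ring of C9, S8, O4, C6 and C1, and neither S8 nor O4 carries a formal charge there. Two bonds form, C9-C1 and O4-C6. O4 thus ends up on the methyl-bearing alkyne carbon, C6, and C9 on the aryl-bearing alkyne carbon, C1. C9 keeps both of its methyl groups and becomes a ring carbon bound to S8. C1-C6 is drawn as a double bond in the ring, and C9-S8 is drawn as a single bond. The nitro-substituted ring stays on C1 throughout the drawing, and the methyl group stays on C6.

Bond orders are Wiberg bond orders in the IAO basis and charges are IAO charges. Unless something else is named, an energy here is an electronic energy at B3LYP-D3(BJ)/def2-SVP in the gas phase, and a barrier is counted from the complex of the two partners.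

The atom pairs to look at are C9 with C1 and O4 with C6, the two pairs joined in the drawn ring. At 2% of the stretch of the path in which the bonds change the electronic energy at B3LYP-D3(BJ)/def2-SVP in the gas phase is 12.5 kcal/mol above the complex of the two partners, with C9-C1 at 2.82 Å (bond order 0.04), O4-C6 at 2.39 Å (0.08).

Where does the transition state lie? The transition state comes at 36% of the stretch of the path in which the bonds change. Judged by how far the bond changes have come, the transition state is early. Along the path the bonds change in one stage.

How high is that transition state? The climb comes out as a 22.5 kcal/mol barrier in electronic energy above the complex of the two partners at B3LYP-D3(BJ)/def2-SVP in the gas phase. Beside it stands a 30.4 kcal/mol barrier in electronic energy above the complex of the two partners at ωB97M-V/def2-TZVP//B3LYP-D3(BJ)/def2-SVP in the gas phase.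

On the far side of the saddle point, C9-C1 and O4-C6 are again the bonds to look at. At 99% of the stretch of the path in which the bonds change the electronic energy at B3LYP-D3(BJ)/def2-SVP in the gas phase is 26.6 kcal/mol below the complex of the two partners, with C9-C1 at 1.62 Å (bond order 0.92), O4-C6 at 1.39 Å (1.02).

At 99% of that stretch the path is not yet at its end: the energy there lies 17.8 kcal/mol above the minimum at the product end of the path. For the whole step the calculation gives a reaction energy of -44.4 kcal/mol in electronic energy between the minima at the two ends of the path at B3LYP-D3(BJ)/def2-SVP in the gas phase. Oxidised sulfur needs a larger basis than def2-SVP. B3LYP-D3(BJ)/def2-SVP puts this step's reaction energy too low: on the same geometries ωB97M-V/def2-TZVP gives -38.5 kcal/mol.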